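`CC(C)[N:5]=[N+:2]=[N-:3].C[C:8]([N+](=O)[O-])=[CH2:4]`

Five atoms carry the change in this step: N5, N2 and N3 of the azide `CC(C)[N:5]=[N+:2]=[N-:3]`, and C4 and C8 of the nitroalkene `[CH2:4]=[C:8](C)[N+](=O)[O-]`. At the saddle point these reacting atoms form a ring of five. The drawn structures say what has to happen. N5, which bears the isopropyl group, becomes attached to C8, the carbon that holds both the methyl and the nitro group: N5-C8 forms. The terminal nitrogen N3 meets the methylene carbon C4: N3-C4 forms. Between the two carbons, C8-C4 drops to a single bond, and within the azide N5-N2 drops to a single bond as well. The product is `CC(C)N1N=NC[C@]1(C)[N+](=O)[O-]`, and the whole step reads `CC(C)[N:5]=[N+:2]=[N-:3].C[C:8]([N+](=O)[O-])=[CH2:4]>>CC(C)[N:5]1[N:2]=[N:3][CH2:4][C@:8]1(C)[N+](=O)[O-]`.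

The saddle point and the minima on both sides of it were optimised once; every other level enters as a single point on those structures. For the energies, the level is B3LYP-D3(BJ)/def2-SVP in the gas phase and the energies are given in electronic energy, unless something else is named; a barrier is counted from the separated molecules.

Two questions are then open. By how much does the barrier of this step differ when the same structures are evaluated at each of the other four levels? And how high is the barrier at each of them?

The shifts come before the barriers, with the levels taken by name, starting with those that share their functional with the geometry. For the unaugmented one, going from B3LYP-D3(BJ)/def2-SVP to B3LYP/6-31G(d)//B3LYP-D3(BJ)/def2-SVP, in electronic energy in the gas phase, raises the barrier, counted from the separated molecules, by 8.1 kcal/mol (this shift includes the effect of dropping the dispersion correction). With the triple-zeta basis set, going from B3LYP-D3(BJ)/def2-SVP to B3LYP-D3(BJ)/def2-TZVP//B3LYP-D3(BJ)/def2-SVP, in electronic energy in the gas phase, raises the barrier, counted from the separated molecules, by 5.7 kcal/mol. The two remaining levels carry range-separated functionals. For one of them, going from B3LYP-D3(BJ)/def2-SVP to ωB97M-V/def2-TZVP//B3LYP-D3(BJ)/def2-SVP, in electronic energy in the gas phase, raises the barrier, counted from the separated molecules, by 7.1 kcal/mol. For the other, going from B3LYP-D3(BJ)/def2-SVP to ωB97X-D/6-311+G(d,p)//B3LYP-D3(BJ)/def2-SVP, in electronic energy in the gas phase, raises the barrier, counted from the separated molecules, by 6.1 kcal/mol.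

What these four statements show is limited to this saddle point and these levels; they rank none of them. The barriers themselves come in the same order: the barrier in electronic energy above the separated molecules in the gas phase, always with the saddle point and the minima on both sides as optimised at B3LYP-D3(BJ)/def2-SVP, comes to 9.3 kcal/mol at B3LYP-D3(BJ)/def2-SVP, 17.5 kcal/mol at B3LYP/6-31G(d), 15.0 kcal/mol at B3LYP-D3(BJ)/def2-TZVP, 16.4 kcal/mol at ωB97M-V/def2-TZVP and 15.5 kcal/mol at ωB97X-D/6-311+G(d,p).

The reaction energy is a separate matter, and only two of its values are quoted. The geometry's own level yields a reaction energy of -29.3 kcal/mol in electronic energy between the separate, relaxed molecules of the two sides at B3LYP-D3(BJ)/def2-SVP in the gas phase. On the same optimised structures, the single points return a reaction energy of -21.5 kcal/mol in electronic energy between the separate, relaxed molecules of the two sides at B3LYP-D3(BJ)/def2-TZVP//B3LYP-D3(BJ)/def2-SVP in the gas phase. Outside that comparison, ωB97M-V/def2-TZVP gives this step a reaction energy of -31.9 kcal/mol on the same geometries.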